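`[CH:8]#[N+:7][S-:5].CC(C)[C:6]1=[CH:3]CCC1>>CC(C)[C@@:6]12CCC[C@@H:3]1[CH:8]=[N:7][S:5]2`

`[CH:8]#[N+:7][S-:5].c1cncc([C:6]2=[CH:3]CCC2)c1>>c1cncc([C@@:6]23CCC[C@@H:3]2[CH:8]=[N:7][S:5]3)c1`

As drawn, from left to right, either reaction is a 1,3-dipolar cycloaddition of a nitrile sulfide to an alkene.

The single change between the isopropyl member and the 3-pyridyl member is the group on C6 of the alkene. Everything else in the two drawings is identical. The nitrile sulfide is a chain of three atoms, C8, N7 and S5, with one hydrogen on C8, a formal plus charge on N7 and a formal minus charge on S5. The alkene is a cyclopentene with its ring double bond between C3 and C6, and C3 carries a hydrogen. In both reactions, C8-C3 and S5-C6 form. C3-C6 drops to a single bond, and C8-N7, drawn triple on the left, is drawn double on the right. No bond breaks outright. In the isopropyl member, the group on C6 is a branched three-carbon unit attached through its middle carbon. In the 3-pyridyl member, it is a six-membered ring holding one nitrogen, attached through a ring carbon with one carbon between it and that nitrogen. In each case the group stands directly on C6, an atom that gains a bond. Each product is uncharged and has two five-membered rings sharing one bond. The new ring runs through S5, N7, C8, C3 and C6.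

Which barrier is the lower is said only for gaps over 1.0 kcal/mol; one set of geometries, from B3LYP-D3(BJ)/def2-SVP, serves both levels; for either member a barrier is the height above the separated molecules; the barriers are given in electronic energy, in the gas phase.

The isopropyl member comes to a barrier of 3.8 kcal/mol at B3LYP-D3(BJ)/def2-SVP, the 3-pyridyl member to one of 2.1 kcal/mol: the two lie 1.7 kcal/mol apart, and the 3-pyridyl member has the lower barrier.

At ωB97M-V/def2-TZVP, the isopropyl member has a barrier of 9.5 kcal/mol and the 3-pyridyl member one of 8.5 kcal/mol; at 1.0 kcal/mol apart the two are too close to call.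

The change from B3LYP-D3(BJ)/def2-SVP to ωB97M-V/def2-TZVP moves the isopropyl member's barrier by +5.7 kcal/mol and the 3-pyridyl member's by +6.4 kcal/mol; taken as the 3-pyridyl member's barrier less the isopropyl member's, the gap is -1.7 kcal/mol at B3LYP-D3(BJ)/def2-SVP and -1.0 kcal/mol at ωB97M-V/def2-TZVP, a move of 0.7 kcal/mol.

Taking the counted pairs of the class together, 522 pairs of 364 reactions, the same change of level moves a barrier by 5.1 kcal/mol in the median and a pair's gap by 0.4 kcal/mol, sizes without sign; eight of ten gaps move by 0.8 kcal/mol or less; among the 284 pairs with a called gap at B3LYP-D3(BJ)/def2-SVP the order is the same at ωB97M-V/def2-TZVP for 243, the other way round for none and too close to call for 41; the count takes in this pair too.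

Where a further pair of the class comes in, take the gap at B3LYP-D3(BJ)/def2-SVP as the estimate of the gap at ωB97M-V/def2-TZVP, usually to within 0.8 kcal/mol; a single barrier is another matter: its median move, 5.1 kcal/mol, is at least twice the gap's, 0.4 kcal/mol; none of these numbers says how accurate either level is.

For this pair the gap's move is 0.7 kcal/mol: within the 0.8 kcal/mol that covers eight cases of ten; and the order that is called at B3LYP-D3(BJ)/def2-SVP cannot be called at ωB97M-V/def2-TZVP.

How often such an estimate holds was counted on some computed cases of the class; for further cases it may hold less often.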